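Seeing `C[N:9](C)C.N#Cc1ccc([CH2:3][Br:2])cc1>>C[N+:9](C)(C)[CH2:3]c1ccc(C#N)cc1.[Br-:2]`, the forecaster pictured N9 attacking C3 from the back side with Br2 departing. As drawn, from left to right, this step is a Menshutkin reaction (an amine with an alkyl halide). Partner A is `C[N:9](C)C`, which bears N9, and partner B is `N#Cc1ccc([CH2:3][Br:2])cc1`, which bears Br2 and C3.

I read the drawing before I go any further. N9 carries three methyl groups. C3 is a methylene carbon joined to the ring and to Br2. The ring has six atoms. The cyano group stands para to C3 on that ring. Two neutral molecules go in. A cation and a bromide anion come out. N9-C3 forms. C3-Br2 breaks. That much I can commit to from the structures alone.

Now I follow the forecaster, one thought at a time. The forecaster reasoned that the ring would help C3 through overlap with its pi system. It reasoned that the cyano group would make C3 more electrophilic. The forecaster judged the net effect of that group to be a small acceleration. The forecaster expected the medium to stabilise the polar transition state. It concluded that one figure for the barrier should cover all three effects.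

The lengths come next in that reasoning. The forecaster reasoned that bromide must depart substantially before the ion pair could form. It expected C3-Br2 to be stretched substantially, and it expected N9-C3 to remain clearly longer than its final value. The forecaster concluded that the transition state would be central.

I leave the forecast there and turn to the calculation. What does the path look like? The path has a single stage. Its saddle point carries a single imaginary frequency of 336i cm-1. What do the two bonds do in that motion? Of the stretching of the two forming and breaking bonds in the imaginary mode, N9-C3 makes up 54%.

I take the forming bond now. The optimised structure has an N9-C3 distance of 2.37 Å at the transition state. The forecast of 2.10 Å for N9-C3 was 0.27 Å too short. I want the scale for that bond as well, and I get it from an N9-C3 distance of 1.53 Å at the product end of the path.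

Now I go to the breaking bond. It starts from a C3-Br2 distance of 2.02 Å at the reactant end of the path. The saddle point then shows a C3-Br2 distance of 2.41 Å at the transition state. The forecast of 2.50 Å for C3-Br2 was 0.09 Å too long, which counts as a hit.

Geometry is settled, so I move on to energies. Unless something else is named, an energy here is an electronic energy at ωB97M-V/def2-TZVP on geometries from B3LYP-D3(BJ)/ma-def2-SVP (with p functions on hydrogen) in a conductor-like polarizable continuum model of acetonitrile, and a barrier is counted from the complex of the two partners; the geometries were optimised in that medium too.

What does each partner pay to reach the geometry of the saddle point? The electronic distortion energy of partner A at B3LYP-D3(BJ)/ma-def2-SVP (with p functions on hydrogen) in a conductor-like polarizable continuum model of acetonitrile, 0.2 kcal/mol, is smaller than that of partner B, 11.5 kcal/mol. Against that cost stands an electronic interaction energy of -12.2 kcal/mol between the two distorted partners at the transition state at B3LYP-D3(BJ)/ma-def2-SVP (with p functions on hydrogen) in a conductor-like polarizable continuum model of acetonitrile. Which pair of frontier orbitals lies closer? The gap from the HOMO of partner A to the LUMO of partner B at B3LYP-D3(BJ)/ma-def2-SVP (with p functions on hydrogen), 3.8 eV, is smaller than the gap from the HOMO of partner B to the LUMO of partner A at B3LYP-D3(BJ)/ma-def2-SVP (with p functions on hydrogen), 7.7 eV.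

How high is the pass? The calculation arrives at a barrier of 10.8 kcal/mol in electronic energy above the complex of the two partners at ωB97M-V/def2-TZVP//B3LYP-D3(BJ)/ma-def2-SVP (with p functions on hydrogen) in a conductor-like polarizable continuum model of acetonitrile. The blind forecast of 18.0 kcal/mol for the barrier in electronic energy above the complex of the two partners at ωB97M-V/def2-TZVP//B3LYP-D3(BJ)/ma-def2-SVP (with p functions on hydrogen) in a conductor-like polarizable continuum model of acetonitrile was 7.2 kcal/mol too high. I note that and look to the far side of the pass. There I find a reaction energy in electronic energy between the minima at the two ends of the path at ωB97M-V/def2-TZVP//B3LYP-D3(BJ)/ma-def2-SVP (with p functions on hydrogen) in a conductor-like polarizable continuum model of acetonitrile that comes to -25.3 kcal/mol.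

One question remains, and I need the electrons for it. The charges are IAO charges and the bond orders are of Wiberg's kind, in the IAO basis, at B3LYP-D3(BJ)/ma-def2-SVP (with p functions on hydrogen). I begin with the leaving atom. The reactant end has Br2 with a charge of -0.16 e at the reactant end of the path, and the saddle point has Br2 with a charge of -0.54 e at the transition state. At the other partner I read N9 with a charge of -0.23 e at the reactant end of the path, and then N9 with a charge of -0.15 e at the transition state. Across the whole system, partner A has given up 0.25 e of charge at the transition state, and partner B has taken up 0.25 e of charge at the transition state.

How far have the two bonds come? I commit to bond orders as my measure. The saddle point has an N9-C3 bond order of 0.23 at the transition state and a C3-Br2 bond order of 0.51. I set the forming bond against its end point. N9-C3 has covered 24% of the way to its product bond order. I do the same for the breaking bond. C3-Br2 has covered 43% of the way to its product bond order. One figure covers the pair. On average the two forming and breaking bonds stand at 34% of their change in bond order. The blind forecast that the transition state would be central does not hold: this is an early transition state.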